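What bonds change in `CCC(=O)c1cccc([C:8]#[N+:3][S-:9])c1.[CH:1]#[CH:5]>>CCC(=O)c1cccc(-[c:8]2[n:3][s:9][cH:5][cH:1]2)c1`, and how far does the barrier of this step depend on the kind of calculation?

The step drawn here, read from left to right, is a 1,3-dipolar cycloaddition of a nitrile sulfide to an alkyne.

C8-C1 and S9-C5 are the two bonds to be made, and no bond breaks; C8-N3 and C1-C5, both triple as drawn on the left, end as bonds of a new ring. The larger molecule is `CCC(=O)c1cccc(C#[N+][S-])c1`, with the labels `CCC(=O)c1cccc([C:8]#[N+:3][S-:9])c1`. Its benzene ring carries two substituents with one ring carbon between them: a propanoyl group, whose carbonyl carbon is bonded to the ring and to an ethyl group, and a chain of three atoms, C8, N3 and S9. C8 is bonded to a ring carbon and, by the triple bond, to N3. N3 bears the formal positive charge and is bonded to S9. S9 is the end of the chain and bears the formal negative charge. The reacting ends of this chain are thus C8 and S9, with N3 between them. The partner is ethyne, `[CH:1]#[CH:5]`: C1 and C5 are joined by a triple bond, and each bears one hydrogen and no other substituent. As drawn, C1 bonds to C8 and C5 bonds to S9. The carbonyl carbon and oxygen of the propanoyl group take part in no bond change. In `CCC(=O)c1cccc(-[c:8]2[cH:1][cH:5][s:9][n:3]2)c1` a new five-membered ring closes through C8, N3, S9, C5 and C1, and both formal charges are gone. C8 now bears the benzene ring as its substituent, S9 is bonded to N3 and C5, and C1 and C5 each bear their one hydrogen.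

Electronic energies in the gas phase, barriers from the separated molecules; both levels on geometries from B3LYP-D3(BJ)/def2-SVP.

Between M06-2X/def2-TZVP and ωB97M-V/def2-TZVP this step's barrier moves by -1.6 kcal/mol: from 13.0 kcal/mol to 11.4 kcal/mol.

Among the 298 steps of its class computed alike the median move is -1.8 kcal/mol; between -2.5 kcal/mol and -1.2 kcal/mol lie eight of ten: this step lies inside that span.

Add the class's median to a barrier at M06-2X/def2-TZVP: in eight of ten or more of these steps the sum lay within 0.7 kcal/mol of the barrier at ωB97M-V/def2-TZVP; on a next step of the class allow for as much.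

Tried on this step: 11.2 kcal/mol expected, 11.4 kcal/mol found at ωB97M-V/def2-TZVP: off by 0.2 kcal/mol, inside the allowance.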